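`C[C:3]1=[C:2](c2ncco2)[CH2:4][N:5]=[N:9][CH2:8]1`

Notes to self on this one. Start with what hangs on the ring. C3 carries a methyl group. C2, joined to C3 by a double bond, carries an oxazole ring, attached through the oxazole carbon that stands between its nitrogen and its oxygen. C4 and C8 are methylene carbons, C4 next to C2 and C8 next to C3. Each of them is also bonded to a nitrogen: C4 to N5, C8 to N9. N5 and N9 are joined to each other by a double bond.

Written out, the reaction is `C[C:3]1=[C:2](c2ncco2)[CH2:4][N:5]=[N:9][CH2:8]1>>C[C:3]([C:2](c1ncco1)=[CH2:4])=[CH2:8].[N:5]#[N:9]`.

Count round the ring as drawn: C2, C3, C8, N9, N5, C4, so six atoms, with one double bond between carbons, one between nitrogens, and no formal charge anywhere.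

What has to change? Two bonds break, C4-N5 and C8-N9, and these are the only links between the nitrogen pair and the carbons, so the two nitrogens leave as a molecule of their own, `[N:5]#[N:9]`. N5-N9 rises to a triple bond. The four carbons stay in one chain, running C4, C2, C3, C8. C2-C4 rises to a double bond, C3-C8 rises to a double bond, and C2-C3 drops to a single bond. That gives `[CH2:8]=[C:3](C)[C:2](=[CH2:4])c1ncco1`, a diene with methylene ends at C4 and C8. The methyl group stays on C3 and the oxazole ring stays on C2, and neither group has a bond that changes as drawn.

Note that the two ends of the ring differ: C4 stands beside the carbon with the oxazole ring, C8 beside the carbon with the methyl group. So C4-N5 and C8-N9 are two different bonds.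

How high is the barrier for all this?

Energies are electronic, at B3LYP-D3(BJ)/def2-SVP; the barrier is counted from the minimum at the reactant end of the path; each number in a solvent rests on single points at the gas-phase geometries and is set against the gas phase; 0.5 kcal/mol or less counts as about the same.

For the loss of the nitrogen pair the calculation gives a barrier of 11.8 kcal/mol in the gas phase.

For acetonitrile, the conductor-like model raises the barrier by 2.2 kcal/mol; SMD raises it by 3.0 kcal/mol.

For toluene, the conductor-like model raises the barrier by 1.2 kcal/mol; SMD raises it by 1.7 kcal/mol.

In the conductor-like model the barrier comes out 1.0 kcal/mol higher in acetonitrile than in toluene.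

The charges are IAO charges.

The labelled atoms are the six ring atoms as drawn, C2, C3, C4, C8, N5 and N9: C4-N5 and C8-N9 break, C2-C4 and C3-C8 rise to double bonds, N5-N9 rises to a triple bond, and C2-C3 drops to a single bond.

Signs aside, the labelled atoms bear about as much charge at the transition state as at the reactant end of the path.

In every 100 steps computed alike whose labelled atoms bear about as much charge, signs aside, at the transition state, acetonitrile in the conductor-like model lowers the barrier in 51, raises it in 16 and leaves it about the same in 33: this step belongs to the 16 with the higher barrier; in SMD acetonitrile raises this step's barrier.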